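What happens at the reacting atoms in the step `[NH:6](C(=O)c1cc2CCCCCCc2n(c1=O)CCCC)[CH:5](C)C.O=C1[N:3](C(c2c1cccc2)=O)[O:2]>>C[C:5]([NH:6]C(=O)c1cc2CCCCCCc2n(CCCC)c1=O)C.C1(=O)c2ccccc2C([N:3]1[OH:2])=O`, what does its transition state look like, and how high is its barrier?

H5-O2 forms and C5-H5 breaks.

As drawn, the step is a hydrogen atom transfer to the phthalimide N-oxyl radical.

The carbon C5 carries two methyl groups, N6 and H5. N6 is an amide nitrogen: it bears one hydrogen and a carbonyl group, and that carbonyl group stands on the ring that holds the butyl-substituted nitrogen. O2 is the radical oxygen on N3, and N3 lies between the two carbonyl groups of the phthalimide unit. In the products, C5 is a carbon radical bonded to its two methyl groups and N6, and O2 carries the former H5 as a hydroxyl group.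

Three questions on geometry come from these drawings. How long are the two bonds to H5 in the structures where each of them exists in full? Where does H5 stand between C5 and O2 at the saddle point? Does anything change in N6-C5 and N3-O2, which are drawn as single bonds on both sides?

The computation gives C5-H5 measuring 1.09 Å at the path's start and H5-O2 at 0.98 Å at the path's end. H5 stands between C5 and O2, with H5-O2 at 1.27 Å and C5-H5 at 1.28 Å in the transition state. For the bond between N6 and C5, the optimised structures have N6-C5 measuring 1.46 Å at the path's reactant end, N6-C5 at 1.41 Å in the transition structure and N6-C5 at 1.38 Å at the path's product end. For the bond between N3 and O2, the same three structures have an N3-O2 length of 1.25 Å at the start of the path, N3-O2 at 1.32 Å at the transition state and N3-O2 at 1.36 Å at the end of the path.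

The energies remain. For these, barriers count from the two partners' complex, as gas-phase free energy (Grimme's treatment of low modes, 1 atm and 298 K).

Both energies and geometries were computed with a neural network potential, OrbMol v2. The potential was built to copy ωB97M-V with def2-TZVPD. Every electronic energy carries a correction from a small network trained on related steps at the potential's target DFT level.

How high is the transition state? This step has a 16.7 kcal/mol barrier. And where do the products lie? This step carries a 7.1 kcal/mol reaction energy, between the two end minima, where the products remain together as one complex. Only one starting arrangement and conformer of the partners was followed. The drawing leaves out a hydrogen bond from a hydrogen on nitrogen that stays on its atom to a carbonyl oxygen (four bonds from N6), present at all three points. The thermal terms come from the uncorrected potential.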